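Two hydrogen shifts start from the same structure, `C[Si](C)(C)O/[C:8]([CH:3]=[CH2:1])=[CH:4]/[CH:5]=[CH:7]\[CH3:10]`. Its chain of seven carbons runs C1, C3, C8, C4, C5, C7, C10, with double bonds at C3-C1, C4-C8 and C7-C5, a methyl end at C10 and the trimethylsilyloxy group on C8. In both paths H10 leaves C10, and the H10-C10 bond breaks. C10-C7 rises to a double bond, as does C5-C4; C7-C5 drops to a single bond, as does C4-C8.

The paths part at the atom that receives H10. In the one-seven hydrogen shift to EZ-alkenes, H10 travels to the terminal carbon C1, where the new bond H10-C1 forms. On this path C8-C3 rises to a double bond and C3-C1 drops to a single bond, and all three double bonds of the chain are involved. The product is `[CH2:10]=[CH:7]/[CH:5]=[CH:4]\[C:8](=[CH:3]/[CH3:1])O[Si](C)(C)C`. In the one-five hydrogen shift to Z-alkene, H10 travels to C8 itself, where the new bond H10-C8 forms. C8 then carries hydrogen, oxygen and two carbon chains, and the vinyl group stays as drawn. The product is `C=C/C=C\[C@H](C=C)O[Si](C)(C)C`.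

Several questions stand open. At each saddle point, does the loss of H10 from C10 run ahead of the new bond, or do the two keep pace? How high is the barrier on each path? Where do the two transition states differ, and where does each product lie relative to the reactant?

For the progress of the bonds and the charges on the atoms, bond orders are Wiberg bond orders in the IAO basis and charges are IAO charges, at B3LYP-D3(BJ)/def2-SVP. Take the one-seven shift: how does the departure of H10 from C10 compare with its arrival at C1? Here, H10-C10 and H10-C1 are about equally far along at the transition state of the one-seven hydrogen shift to EZ-alkenes path. The shift to C8 poses the same question, and in the calculation H10-C10 and H10-C8 are about equally far along at the transition state of the one-five hydrogen shift to Z-alkene path. Where on its path does each saddle point stand? The transition state is central in both paths.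

Heights come next. What follows is electronic energy at ωB97M-V/def2-TZVP on geometries from B3LYP-D3(BJ)/def2-SVP in the gas phase wherever nothing else is named, with each barrier counted from the reactant at its lowest located minimum. In the calculation, going from the one-five hydrogen shift to Z-alkene path to the one-seven hydrogen shift to EZ-alkenes path lowers the barrier in electronic energy above the reactant at its lowest located minimum at ωB97M-V/def2-TZVP//B3LYP-D3(BJ)/def2-SVP in the gas phase by 12.9 kcal/mol, from 43.7 kcal/mol to 30.8 kcal/mol. On these barriers, the one-seven hydrogen shift to EZ-alkenes path is favoured over the one-five hydrogen shift to Z-alkene path, of the paths computed.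

Where do the two transition states differ? Three measures at the saddle point open the comparison: the two paths are about the same in the mean share of their change in bond order that the two forming and breaking bonds have made, the charge on C10 and the synchronicity, all at the transition state. The migrating hydrogen is the next atom to examine: the charge on H10 at the transition state of the one-seven hydrogen shift to EZ-alkenes path, 0.15 e, is more positive than that at the transition state of the one-five hydrogen shift to Z-alkene path, 0.12 e. The receiving atoms are different carbons: C1 is the end of the chain, and C8 bears the oxygen of the trimethylsilyloxy group. The saddle points show C1 with a charge of -0.33 e at the transition state of the one-seven hydrogen shift to EZ-alkenes path and C8 with a charge of 0.14 e at the transition state of the one-five hydrogen shift to Z-alkene path.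

Where do the two products lie relative to the reactant? The reaction energy in electronic energy between the separate, relaxed molecules of the two sides at ωB97M-V/def2-TZVP//B3LYP-D3(BJ)/def2-SVP in the gas phase on the one-seven hydrogen shift to EZ-alkenes path, 1.7 kcal/mol, is lower than that on the one-five hydrogen shift to Z-alkene path, 10.2 kcal/mol. For a second reading of the gap, the barrier in electronic energy above the reactant at its lowest located minimum at B3LYP-D3(BJ)/def2-SVP in the gas phase on the one-five hydrogen shift to Z-alkene path, 42.2 kcal/mol, is higher than that on the one-seven hydrogen shift to EZ-alkenes path, 24.7 kcal/mol.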